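Which groups sit on or next to the reacting atoms? The reaction as drawn is `C/[N+:6]([CH2-:3])=[CH:8]/[C:4](C)=[O:2].CCO[C:1]#[CH:9]>>CCO[C:1]1=[CH:9][CH2:3][N:6](C)[C@@H:8]1[C:4](C)=[O:2]`. As drawn, from left to right, this step is a 1,3-dipolar cycloaddition of an azomethine ylide to an alkyne.

What does the ylide carry? In `[CH2-:3]/[N+:6](C)=[CH:8]\[C:4](C)=[O:2]`, N6 bears a methyl group and the formal positive charge. C3 is a methylene end with the formal negative charge. C8 carries one hydrogen and an acetyl group, whose carbonyl carbon is C4 and whose oxygen is O2.

What does the alkyne carry? In `[CH:9]#[C:1]OCC`, C1 bears an ethoxy group through its oxygen, and C9 is the terminal carbon with one hydrogen.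

Which atoms join? The new bond C8-C1 links the acetyl-bearing carbon to the ethoxy-bearing carbon. The new bond C3-C9 links the methylene end to the terminal alkyne carbon.

What does the product look like? In `CCO[C:1]1=[CH:9][CH2:3][N:6](C)[C@@H:8]1[C:4](C)=[O:2]`, a ring of five atoms runs through C1, C9, C3, N6 and C8. C1-C9, a triple bond in the alkyne, is drawn as a double bond in this ring, and N6-C8, a double bond in the ylide, is drawn as a single bond. N6 is a neutral amine nitrogen, and C8 is a stereocentre.

Every structure stays as optimised in the gas phase; a solvent model changes the energy alone; barriers are heights above the separated molecules; the barriers told here are electronic energies, all at B3LYP-D3(BJ)/def2-SVP. This step's barrier is 2.0 kcal/mol in the gas phase and 5.4 kcal/mol in a conductor-like polarizable continuum model of acetonitrile; that makes a shift of +3.4 kcal/mol. Among the steps counted for the class, 208 in all, the same change of medium shifts the barrier by +2.6 kcal/mol in the median, and by +1.9 kcal/mol to +3.3 kcal/mol in eight of ten; this step belongs to those counted and lies above that span. Turning to a further step of this class, the class's rule gives that step's barrier in the conductor-like model of acetonitrile as the one in the gas phase plus 2.6 kcal/mol, the margin being 0.7 kcal/mol, the farthest that the span runs from its median; no error of a continuum model is in that margin, only the spread of the shift. Worked through for this step, 2.0 kcal/mol plus 2.6 kcal/mol equals 4.6 kcal/mol; the barrier computed in the conductor-like model of acetonitrile is 5.4 kcal/mol; the two lie 0.8 kcal/mol apart, outside the margin; without the 2.6 kcal/mol of the rule the gap is 3.4 kcal/mol.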